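The question is which bonds change in the step `O=[C:3]1[CH2:4][CH:5]=[C:9](Cl)[C@H:1](c2ccccc2)[O:2]1>>O=[C:3]=[O:2].Cl/[C:9]([CH:5]=[CH2:4])=[CH:1]/c1ccccc1` and how high its barrier is.

C3 carries the carbonyl oxygen and is joined to the ring oxygen O2 and to the methylene carbon C4. C1, the other neighbour of O2, carries the phenyl group and one hydrogen. C9, the next atom along, carries the chlorine and is double-bonded to C5, which bears one hydrogen and is joined to C4. These atoms close a six-membered ring of five carbons and one oxygen, a cyclic ester with one carbon-carbon double bond.

Two molecules stand on the product side. One is carbon dioxide, `O=[C:3]=[O:2]`, which contains C3, O2 and the carbonyl oxygen of the reactant. The other is the diene `[CH2:4]=[CH:5]/[C:9](Cl)=[CH:1]\c1ccccc1`, which contains C4, C5, C9 and C1 as an unbranched chain of four carbons, with the chlorine on C9 and the phenyl group on C1.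

The carbon dioxide unit leaves the ring, so the two ring bonds that tie it to the carbon chain must go: C4-C3 breaks, and C1-O2 breaks. Both of these bonds start at a carbon attached to the ring double bond: C4 is joined to C5, and C1 to C9. The remaining changes are bookkeeping of valence. C4-C5 rises to a double bond, and C9-C1 rises to a double bond. C5-C9, the double bond of the ring, drops to a single bond. O2-C3 rises to a double bond. The chlorine and the phenyl group stay on their carbons throughout. Read in reverse, the step is a cycloaddition of carbon dioxide across C4 and C1, the two ends of the diene. What remains to settle is the energy of this one step.

Energies are electronic, at B3LYP-D3(BJ)/def2-SVP; the barrier is counted from the minimum at the reactant end of the path; each number in a solvent rests on single points at the gas-phase geometries and is set against the gas phase; 0.5 kcal/mol or less counts as about the same. For this loss of carbon dioxide the calculation finds a barrier of 39.9 kcal/mol in the gas phase. For acetonitrile, the conductor-like model lowers the barrier by 2.9 kcal/mol; SMD lowers it by 2.2 kcal/mol. For toluene, the conductor-like model lowers the barrier by 1.5 kcal/mol; SMD lowers it by 0.9 kcal/mol. Of the two solvents in the conductor-like model, acetonitrile gives the lower barrier, by 1.4 kcal/mol. The charges are IAO charges. The labelled atoms are the ring atoms as drawn, namely the phenyl-bearing C1, the ring oxygen O2, the carbonyl carbon C3, the methylene carbon C4, the hydrogen-bearing alkene carbon C5 and the chlorine-bearing C9; C4-C3 and C1-O2 break, C4-C5, C9-C1 and O2-C3 rise to double bonds, and C5-C9 drops to a single bond. The labelled atoms bear about as much charge, whatever its sign, at the transition state as at the reactant end of the path. Of every 100 steps computed alike whose labelled atoms bear about as much charge, signs aside, at the transition state, acetonitrile in the conductor-like model lowers the barrier in 54, leaves it about the same in 33 and raises it in 13: this step is one of the 54 with the lower barrier; in SMD acetonitrile lowers this step's barrier. On the same geometries the more reliable ωB97M-V/def2-TZVP gives this step a gas-phase barrier of 47.5 kcal/mol.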